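We start at the board with what the drawings give us. Here are the two dipoles, `O=[N+]([O-])c1ccc([C:1]#[N+:5][O-:2])cc1` and `[CH:1]#[N+:5][O-:2]`, and here is their common partner, `CS[CH:9]=[CH2:7]`. On one dipole, C1 carries a 4-nitrophenyl group; on the other, C1 carries a hydrogen. Nothing else differs. In the partner, C9 bears the methylthio group and C7 is a methylene end.

Now we write the step out for the 4-nitrophenyl member: `O=[N+]([O-])c1ccc([C:1]#[N+:5][O-:2])cc1.CS[CH:9]=[CH2:7]>>CS[C@@H:9]1[C:1](c2ccc([N+](=O)[O-])cc2)=[N:5][O:2][CH2:7]1`. C1-C9 forms, O2-C7 forms, and a five-membered ring closes, while C9-C7 drops to a single bond and C1-N5 drops from a triple to a double bond. The varied group therefore stands directly on an atom that takes on a new bond.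

That leaves us with some open questions. How high is the barrier in each member? What does the distance look like at C1-C9, the new bond on the varied atom? And what about O2-C7, at the other end of the new ring?

To count anything we need a convention: unless something else is named, an energy here is an electronic energy at ωB97M-V/def2-TZVP on geometries from B3LYP-D3(BJ)/def2-SVP in the gas phase, and a barrier is counted from the separated molecules. With that on the board, we turn to the barrier, and in the calculation from the hydrogen member to the 4-nitrophenyl member the barrier in electronic energy above the separated molecules at ωB97M-V/def2-TZVP//B3LYP-D3(BJ)/def2-SVP in the gas phase goes down by 1.8 kcal/mol, from 17.9 kcal/mol to 16.1 kcal/mol. Beside it we write a second computed pair of barriers: the barrier in electronic energy above the separated molecules at B3LYP-D3(BJ)/def2-SVP in the gas phase for the hydrogen member, 13.4 kcal/mol, is higher than that for the 4-nitrophenyl member, 10.8 kcal/mol.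

Next we look at the two transition states, where the reacting atoms form a ring of five atoms in each member. We begin at the atom that carries the change, and in the optimised structures C1-C9 at the transition state of the hydrogen member, 2.15 Å, is shorter than that bond at the transition state of the 4-nitrophenyl member, 2.23 Å. We then move across the ring to the oxygen end, where O2-C7 at the transition state of the hydrogen member, 2.33 Å, is longer than that bond at the transition state of the 4-nitrophenyl member, 2.26 Å.

Distances are one measure, and bond orders are another. How far have the new bonds come? We need a definition here: bond orders are Wiberg bond orders in the IAO basis, at B3LYP-D3(BJ)/def2-SVP. On that scale, the mean share of their change in bond order that the two forming bonds have made at the transition state of the hydrogen member, 30%, and that at the transition state of the 4-nitrophenyl member, 29%, are about the same. Where do the two saddle points stand on their paths? The computed answer is that the transition state is early in both members. How evenly do the two new bonds develop in each member? Here we compare one number per member, and the synchronicity at the transition state of the hydrogen member, 0.87, is smaller than that at the transition state of the 4-nitrophenyl member, 0.93.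

We still have to write down where each path ends, in the rings `CS[C@H]1CON=C1c1ccc([N+](=O)[O-])cc1` and `CS[C@H]1C=NOC1`. For these two ring closures, the reaction energy in electronic energy between the separate, relaxed molecules of the two sides at ωB97M-V/def2-TZVP//B3LYP-D3(BJ)/def2-SVP in the gas phase for the 4-nitrophenyl member, -49.6 kcal/mol, is lower than that for the hydrogen member, -47.0 kcal/mol.

Let us come back to the new bond on the varied atom. Does the barrier go along with the C1-C9 distance at the transition state?

In this pair the lower barrier in electronic energy above the separated molecules at ωB97M-V/def2-TZVP//B3LYP-D3(BJ)/def2-SVP in the gas phase goes with the longer C1-C9 distance at the transition state.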